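The ring in which the bonds change has six atoms, and the labels of the reaction pick them out: `CC(=O)O/[CH:5]=[CH:2]/[CH:7]=[CH2:6].c1ccc([CH:8]=[S:4])cc1>>CC(=O)O[C@@H:5]1[CH:2]=[CH:7][CH2:6][C@H:8](c2ccccc2)[S:4]1`. The step drawn here, read from left to right, is a hetero-Diels-Alder reaction of a diene with a thiocarbonyl compound.

What are the two molecules on the left? One is a chain of four carbons, C5, C2, C7 and C6, drawn with double bonds at C2-C5 and C6-C7 and a single bond at C7-C2. C6 is a methylene end, and C5 carries an acetoxy group through its oxygen. The other molecule is thiobenzaldehyde, with a carbon-sulfur double bond, C8-S4, and a phenyl group on C8.

What stands on the right? A single molecule: a six-membered ring of five carbons and one sulfur, with the acetoxy group on C5 and the phenyl group on C8. Both of these carbons are drawn as stereocentres, each with one hydrogen.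

Which bonds are new? Two bonds form. C5-S4 joins the carbon with the acetoxy group to the sulfur, and C6-C8 joins the methylene end to the carbon with the phenyl group.

Which bonds are gone? The double bonds of the left side: C2-C5 drops to a single bond, C6-C7 drops to a single bond, and C8-S4 drops to a single bond. C7-C2 rises to a double bond.

What shape do the reacting atoms take at the transition state? It is endo, with phenyl as the reference group.

The level is B3LYP-D3(BJ)/def2-SVP in the gas phase, for geometries and harmonic frequencies too; in this class two molecules become one; for both reaction energies the reactant side's energy is taken off the product side's: a difference between the separate, relaxed molecules of the two sides. The correction of this step is +4.2 kcal/mol: its reaction energy is -33.5 kcal/mol in electronic energy and -29.3 kcal/mol with zero-point energy. Every vibration keeps some energy even at absolute zero, its zero-point energy, and the correction is the change of that energy; two molecules end as one, so free motion has turned into further vibrations, and the product side holds more zero-point energy. Leaving the class aside and counting all 30,156 computed steps in which two molecules become one, none larger than 28 non-hydrogen atoms, the corrections have their median at +4.5 kcal/mol; +3.4 kcal/mol to +5.6 kcal/mol holds four in five; for a similar step of a class not counted here the rule by the count of molecules says: add 4.5 kcal/mol to its electronic reaction energy; margin 1.1 kcal/mol. That count is mostly of cycloadditions, though, and a whole class of any kind can lie outside its margin.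

Within the class, over 160 counted steps, the correction has its median at +3.9 kcal/mol; +3.1 kcal/mol to +4.7 kcal/mol holds four of five; the step told here stands inside that range. The class's own rule puts the reaction energy with zero-point energy of a further step of the class at its electronic reaction energy plus 3.9 kcal/mol, margin 0.8 kcal/mol, and at least four in five of the counted corrections lie that near the median; both margins are on the correction between the two kinds of energy, neither on the level's own error.

For this step the estimate by the count of molecules is -29.0 kcal/mol, the computed value -29.3 kcal/mol: 0.3 kcal/mol away, inside the count's margin of 1.1 kcal/mol. The class's rule, worked likewise: -33.5 kcal/mol plus 3.9 kcal/mol gives -29.6 kcal/mol, and that lies 0.3 kcal/mol from the computed -29.3 kcal/mol, inside the class's margin of 0.8 kcal/mol; the two estimates are equally close.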